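The same two molecules start both paths: the azide `CS(=O)(=O)[N:2]=[N+:4]=[N-:7]` and the alkene `COC(=O)[CH:8]=[CH2:6]`. Reading the azide along its chain, N2 carries the methanesulfonyl group, N4 is the middle nitrogen with the formal plus charge, and N7 is the terminal nitrogen with the formal minus charge and no substituent. In the alkene, C8 carries the ester group and C6 is the methylene end. Each end of the azide chain has to find one end of the alkene. There are two ways of pairing them, and that pairing is the whole fork.

The substituted carbon at terminal nitrogen path is drawn as `CS(=O)(=O)[N:2]=[N+:4]=[N-:7].COC(=O)[CH:8]=[CH2:6]>>COC(=O)[C@H:8]1[N:7]=[N:4][N:2](S(C)(=O)=O)[CH2:6]1`. Here N2-C6 forms and N7-C8 forms. Its product is `COC(=O)[C@@H]1CN(S(C)(=O)=O)N=N1`, with the ester-bearing carbon bonded to the unsubstituted end of the nitrogen chain and the sulfonyl nitrogen bonded to the methylene carbon.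

The substituted carbon at substituted nitrogen path is drawn as `CS(=O)(=O)[N:2]=[N+:4]=[N-:7].COC(=O)[CH:8]=[CH2:6]>>COC(=O)[C@H:8]1[N:2](S(C)(=O)=O)[N:4]=[N:7][CH2:6]1`. Here N2-C8 forms and N7-C6 forms. Its product is `COC(=O)[C@@H]1CN=NN1S(C)(=O)=O`, where the sulfonyl nitrogen and the ester group end up on neighbouring ring atoms.

Both paths make two new bonds, and both end in a five-membered ring of C6, C8, N2, N4 and N7. C6-C8 drops to a single bond on either path, and N2-N4 drops to a single bond on either path too. The atoms in the ring are identical. Their order around it is what differs: in one product the ester-bearing carbon sits next to N7, in the other next to N2.

One convention for these notes: by bond order is meant the Wiberg bond order in the IAO basis, at B3LYP-D3(BJ)/def2-SVP. That leaves a short list of open questions. How long are the new bonds at each transition state, and how far has each come? How high is each barrier? Which orientation comes out ahead? Where does each transition state sit on its path, and how do the two products compare?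

Both transition states have the reacting atoms in a ring of five atoms, and in both the carbonyl group on C8 is s-cis. Start with the substituted carbon at terminal nitrogen path and its two partial bonds. In the optimised structure, N7-C8 at the transition state of the substituted carbon at terminal nitrogen path, 2.25 Å, is longer than N2-C6, 2.03 Å. For the progress of these same two bonds, N2-C6 stands at 42% of its change in bond order at the transition state of the substituted carbon at terminal nitrogen path, and N7-C8 stands at 33% of its change in bond order.

Now the same two questions for the other pairing, the substituted carbon at substituted nitrogen path. The optimised saddle point has this: N2-C8 at the transition state of the substituted carbon at substituted nitrogen path, 2.18 Å, is longer than N7-C6, 2.02 Å. As for progress, N2-C8 stands at 32% of its change in bond order at the transition state of the substituted carbon at substituted nitrogen path, and N7-C6 stands at 43% of its change in bond order.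

Next, the energies of these two saddle points. The setting, unless another is named: electronic energy, ωB97M-V/def2-TZVP//B3LYP-D3(BJ)/def2-SVP, the gas phase, with a barrier measured from the separated molecules. With both structures in hand, going from the substituted carbon at substituted nitrogen path to the substituted carbon at terminal nitrogen path lowers the barrier in electronic energy above the separated molecules at ωB97M-V/def2-TZVP//B3LYP-D3(BJ)/def2-SVP in the gas phase by 1.4 kcal/mol, from 17.0 kcal/mol to 15.6 kcal/mol. For the fork at the top of these notes, the substituted carbon at terminal nitrogen path is favoured over the substituted carbon at substituted nitrogen path, of the paths computed.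

Where do the saddle points sit along their paths? In the calculation, the transition state is early in both paths.

Then the far end of each path, the two ring products drawn above. Comparing them, the reaction energy in electronic energy between the separate, relaxed molecules of the two sides at ωB97M-V/def2-TZVP//B3LYP-D3(BJ)/def2-SVP in the gas phase on the substituted carbon at terminal nitrogen path, -26.6 kcal/mol, is higher than that on the substituted carbon at substituted nitrogen path, -28.9 kcal/mol.

Last question for these notes: how do the two barriers compare at the level used for the geometries? Here the barrier in electronic energy above the separated molecules at B3LYP-D3(BJ)/def2-SVP in the gas phase on the substituted carbon at substituted nitrogen path, 8.6 kcal/mol, and that on the substituted carbon at terminal nitrogen path, 8.3 kcal/mol, are about the same.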